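`[Rh+2:7]<-1<-2<-3<-4([O:3]C(=[O:1])C(C)(C)C)(<-[cH]5[cH-]1[cH]4[cH]3[cH]52)<-[n:4]1c(-c2[cH:5]c([NH:6]C(C)=O)ccc2)cncc1NCc1cc(Cl)c(cc1)F`

On both sides of this step Rh7 keeps its cyclopentadienyl ring and its hold on the pyrazine nitrogen N4, and the pyrazine keeps both its amino link to the chlorofluorobenzyl group and its bond to the acetamido-bearing arene. The step reads `[Rh+2:7]<-1<-2<-3<-4([O:3]C(=[O:1])C(C)(C)C)(<-[cH]5[cH-]1[cH]4[cH]3[cH]52)<-[n:4]1c(-c2[cH:5]c([NH:6]C(C)=O)ccc2)cncc1NCc1cc(Cl)c(cc1)F>>[Rh+2:7]<-1<-2<-3<-45(<-[O:3]=C(C(C)(C)C)[OH:1])(<-[n:4]6c(cncc6-c6cccc([NH:6]C(=O)C)[c:5]56)NCc5cc(c(F)cc5)Cl)<-[cH]5[cH]4[cH-]1[cH]3[cH]25`. Arrows mark ligand atoms that lend electrons to the metal, and neighbouring carbons with arrows are held side-on as one unit. At the start Rh7 carries cyclopentadienyl and pivalate, and N4 of the pyrazine lends electrons to it as well. It is not drawn, but at the start C5 is in contact with Rh7. As drawn, Rh7-C5 and H5-O1 form, and C5-H5 breaks. The step is a metalation of an aromatic carbon by rhodium, with the proton passed to a bound carboxylate. The start is the form with one carboxylate arm free, and the cost of getting there from the chelate is not counted. A neural network potential named OrbMol v2 produced both energies and geometries.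

The forecast was made from the drawing, the kind of step and a note on the starting form, with no number in view. The forecaster took the metal for a cationic, electron-poor centre and reasoned that, with C5 already touching Rh7, much of the cost of bringing the arene to the metal had been paid, leaving a short proton shift to the nearby free carbonyl oxygen O1. Pivalate, an electron-rich and fairly strong base, favoured the transfer, while the acetamido group beside C5 added some crowding but donated electrons into the ring and helped the metal engage C5. Bringing the biaryl into a planar metallacycle cost some strain, and the forecaster settled on a real barrier rather than a nearly barrierless shift. For the whole step, a strong rhodium-aryl bond and a chelate were gained, but a rhodium-carboxylate bond gave way to weaker attachment of neutral acid through O3, with H5 still able to hydrogen-bond towards the aryl-metal region. These effects were judged to almost cancel, and the forecaster leaned towards a slightly downhill result. At the saddle point the forecaster pictured the bond from Rh7 to C5 as nearly formed and C5-H5 as clearly stretched, with the proton roughly midway but still nearer carbon.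

OrbMol v2 approximates ωB97M-V/def2-TZVPD; a small network trained at this level on similar steps corrected its electronic energies. The complex is a singly charged cation, treated without a counterion, and the electronic energies contain no zero-point energy, while a hydrogen moves in this step. Numbers mean gas-phase electronic energy, counted from the first minimum. The calculation finds a climb of 13.2 kcal/mol to the saddle point. One starting conformer lies behind the barrier. Counted from the start, the final form is 1.0 kcal/mol lower, which leaves a barrier that comes to 14.2 kcal/mol for the way back. The guess of 9.0 kcal/mol for the barrier ended up 4.2 kcal/mol too low. The forecast of -1.0 kcal/mol for the end minus the start met the computed value.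

At the saddle point Rh7-C5 is 2.16 Å; it is 2.36 Å before the step and 2.04 Å after the step. For Rh7-C5 at the saddle point the forecast was 2.14 Å, 0.02 Å too short. C5-H5 goes from 1.09 Å before the step to 1.33 Å at the saddle. The guess for C5-H5 in the transition structure, 1.36 Å, ended up 0.03 Å too long. H5-O1 passes from 1.32 Å at the saddle to 0.98 Å after the step. The angle C5-H5-O1 is 168° at the saddle point. H6 is the hydrogen on the acetamido nitrogen, and O1 is the carbonyl oxygen of the pivalate: H6···O1 comes to 2.4 Å in the transition state, against 1.8 Å before the step and 3.1 Å after the step. Rh7-O3 is 2.05 Å before the step, 2.09 Å at the saddle and 2.14 Å after the step. Rh7-N4 reads 2.09 Å in the transition state, against 2.10 Å before the step and 2.09 Å after the step, and the angle N4-Rh7-C5 is 78° at the transition state and 79° after the step.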